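What did the forecaster have to work with? Two drawings, the bonds that change, the method and the medium, and no number from any calculation. The reactant is `[H]/N=[C:5](/N)[CH:8](N)[C:9](N)=[CH2:1]` and the product is `[H]/N=[C:5](/N)[CH2:1]/[C:9](N)=[CH:8]\N`. In the reactant the amidine carbon C5 is bonded to C8, which carries an amino group and sits next to C9. In the product C5 is bonded to C1. Between the two drawings C5-C8 breaks and C1-C5 forms. C1-C9 drops to a single bond, and C9-C8 rises to a double bond. The reacting atoms C5, C8, C9 and C1 make a ring of four atoms at the saddle point.

What did the forecaster make of this? The forecaster reasoned that a shift of a carbon group over three carbons in one step would force C5 to bridge both termini at once, and that such a shift should be costly. It reasoned that the two nitrogens on C5 could spread positive character as the old bond loosens, and, mistakenly, that the amino groups on the three-carbon unit could take up charge of either sign; these are π donors, which delocalise positive charge but not negative, and only the one on C8 is placed to do so. The forecaster pictured a polarised pair with both partial bonds stretched to about the same extent. It expected the two distances to be equal, since it judged the two termini to be chemically alike (mistakenly, as C8 carries an amino group and C1 does not) and the reaction to be close to thermoneutral. From these two points the forecaster concluded that the transition state would be central. The barrier was expected to be softened by the substituents below that of an unassisted hydrocarbon shift.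

What has to be known to test this? To begin with, the geometry of the four-membered ring. The calculation places 2.48 Å for C5-C8 and 2.43 Å for C1-C5 at the transition state. Distances alone do not say how much bonding is left, and a convention is needed here: by bond order is meant the Wiberg bond order in the IAO basis, by charge the IAO charge, at B3LYP-D3(BJ)/def2-SVP on the data set's geometries. The calculation gives C5-C8 with a bond order of 0.16 at the transition state and C1-C5 with a bond order of 0.17. For the three-carbon unit it gives C1-C9 with a bond order of 1.27 and C9-C8 with a bond order of 1.26. How far has each changing bond come? On the breaking bond, C5-C8 stands at 85% of its change in bond order; on the forming bond, C1-C5 stands at 17% of its change in bond order. At the transition state, C1-C5 is less advanced than C5-C8. For the pair, on average the two forming and breaking bonds stand at 51% of their change in bond order at the transition state. Is the saddle point polarised? The calculation puts 0.35 e on C5, with -0.53 e on C1 and -0.25 e on C8.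

Now the energies, which need their convention: what follows is electronic energy at B3LYP-D3/TZVP in the gas phase wherever nothing else is named, with each barrier counted from the reactant as the data set optimised it on its own. The RGD1 data set reports no path followed from this saddle point at a DFT level; it assigned the saddle point to this reaction with a trained classifier; the energies, at B3LYP-D3/TZVP, are the set's own, and the bond orders and charges are ours, at B3LYP-D3(BJ)/def2-SVP on the set's geometries. The data set lists this step in the opposite direction: the side told here as the reactant is the one that it lists as the product, and the barrier told here is counted from the data set's own energies of the saddle point and of that side. How high is the saddle point? The calculation gives a 75.6 kcal/mol barrier in electronic energy at B3LYP-D3/TZVP in the gas phase (above the reactant as the data set optimised it on its own). How do the two sides compare? The calculation gives a reaction energy of -0.4 kcal/mol in electronic energy at B3LYP-D3/TZVP in the gas phase (between the molecules of the two sides, each as the data set optimised it on its own). The way back has a reverse barrier in electronic energy at B3LYP-D3/TZVP in the gas phase (above the product as the data set optimised it on its own) that comes to 76.1 kcal/mol.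

The verdicts come item by item. On the breaking bond: the blind forecast of 2.20 Å for C5-C8 at the transition state is 0.28 Å shorter than the calculated value. On the forming bond: the forecast of 2.20 Å for C1-C5 is 0.23 Å shorter than the calculated value. On the position of the saddle point: the blind forecast that the transition state would be central holds: this is a central transition state. On the barrier: the blind forecast of 36.0 kcal/mol for the barrier in electronic energy at B3LYP-D3/TZVP in the gas phase (above the reactant as the data set optimised it on its own) lies 39.6 kcal/mol under the calculated value.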